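In the reaction as drawn, `C/[N:5]=[CH:2]/[CH-:9][N+:8]#[C:6]c1ccc([N+](=O)[O-])cc1>>C[n:5]1[cH:2][cH:9][n:8][c:6]1-c1ccc([N+](=O)[O-])cc1`, a methyl group sits on N5, and a phenyl ring with a nitro group para to the point of attachment sits on C6; N5 and C6 are the two atoms that the new bond joins. The step drawn here, read from left to right, is a ring closure of a C-imidoyl nitrile ylide to an imidazole. The reactant is an open chain in which N5, C2, C9, N8 and C6 stand in that order. N5 is an imine nitrogen, double-bonded to C2 and single-bonded to the methyl carbon. C2 bears one hydrogen and is joined by a single bond to C9. C9 also bears one hydrogen and carries the formal negative charge. Its neighbour N8 carries the formal positive charge and is triply bonded to C6, whose only other neighbour is the ipso carbon of the phenyl ring. One bond forms, C6-N5, and it closes a five-membered ring. No bond breaks. With the imidazole ring of the product written in alternating bonds, C2-N5 drops to a single bond and C9-C2 rises to a double bond, while C6-N8 is a double bond in that drawing. In the product, N5 has three neighbours, namely the methyl carbon, C2 and C6, and N8 has two, C9 and C6. No ring atom of the product carries a formal charge. Nothing was optimised in a solvent model: the gas-phase geometries are kept, and the energy in such a model is computed on them as they are; a barrier is counted from the reactant at its lowest located minimum; the barriers told here are electronic energies, all at B3LYP-D3(BJ)/def2-SVP. For this step the calculation gives a barrier of 1.2 kcal/mol in the gas phase and of 1.7 kcal/mol in a conductor-like polarizable continuum model of toluene, a shift of +0.5 kcal/mol with the change of medium. With 64 steps of this class counted, eight of ten shifts lie from +0.2 kcal/mol to +0.8 kcal/mol, around a median of +0.5 kcal/mol; this step, itself counted, lies within that span. When a further step of the class is taken up, the barrier in the gas phase plus 0.5 kcal/mol serves as the estimate of the one in the conductor-like model of toluene; the margin that goes with the estimate is 0.3 kcal/mol (so far does the span reach from its median); what the margin covers is the shift's spread among the counted steps, not a model's error; at 0.3 kcal/mol the margin is over half of the median's 0.5 kcal/mol: the rule says which way the barrier shifts rather than how far. Put to this step, the rule gives 1.2 kcal/mol plus 0.5 kcal/mol, or 1.7 kcal/mol: to the tenth the barrier computed in the conductor-like model of toluene; had nothing been added, 0.5 kcal/mol would lie between the two.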